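`C[N:2]1[C@H]2C=C[C@@H]1[CH2:9]2`

A methyl group sits on the ring nitrogen N2, and C9 is a methylene carbon bearing H9 and one further hydrogen; each of these two atoms is bonded to the same two bridgehead carbons. The step as drawn is `C[N:2]1[C@H]2C=C[C@@H]1[CH2:9]2>>C[NH+:2]1[C@H]2C=C[C@@H]1[CH-:9]2`. What changes in this step is this: a hydrogen-nitrogen bond forms and a carbon-hydrogen bond breaks; the class of this step holds steps that start from one molecule, taken from two public data sets and computed anew, that share one pattern of such changes with it. For the class it counts which bonds change and which of them share an atom, nothing else in the molecule; no member has more than 9 non-hydrogen atoms.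

The reactant, `C[N:2]1[C@@H]2C=C[C@H]1[CH2:9]2`, is a bicyclic tertiary amine. Its two bridgehead carbons each carry one hydrogen and are linked by three bridges: N2 alone, C9 alone, and a two-carbon unit that holds the one carbon-carbon double bond. N2 and C9 stand at opposite corners of a four-membered ring closed by the bridgehead carbons, and no bond joins them directly. Two five-membered rings run through the two-carbon unit, one by way of N2 and one by way of C9. N2 has a lone pair and no hydrogen, and C9 has no substituent beyond its two hydrogens. In this step C9-H9 breaks and N2-H9 forms. The product, `C[NH+:2]1[C@@H]2C=C[C@H]1[CH-:9]2`, has the former H9 on N2, which now bears a formal positive charge, while C9 keeps one hydrogen and bears a formal negative charge; the molecule as a whole stays neutral.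

In this class one molecule passes through the saddle point; level, geometries and harmonic frequencies: B3LYP-D3(BJ)/def2-SVP; an ideal gas, 298.15 K, 1 atm; barriers count from the minimum at the reactant end of the path. A Gibbs free energy of activation adds to the electronic barrier the changes in zero-point energy, thermal enthalpy and, times minus the temperature, entropy. The electronic barrier of this step, 67.7 kcal/mol, becomes 64.3 kcal/mol in free energy: the correction amounts to -3.4 kcal/mol. Taken alone the entropy term amounts to -0.1 kcal/mol; with one molecule, translation is kept and rotation nearly so, and what changes is vibration. 197 steps counted for the class: a median correction of -3.7 kcal/mol, four in five between -4.4 kcal/mol and -3.0 kcal/mol; this step's correction lies inside that range. Taking 3.7 kcal/mol off the electronic barrier of each of these steps gave the one in free energy to within 0.7 kcal/mol in at least four cases in five: the margin to keep. Here: 67.7 kcal/mol less 3.7 kcal/mol leaves 64.0 kcal/mol, against 64.3 kcal/mol computed: 0.3 kcal/mol apart, inside the margin.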